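I start with what is drawn. One partner is `N[C:2](O)=[O:5]`. Its carbon C2 carries an amino group, a hydroxyl group and the doubly bonded oxygen O5. The other partner is `C=[C:6]=[O:1]`. Its carbon C6 stands between a methylene end and the oxygen O1, with a double bond drawn to each. The product is `C=[C:6]1[O:1][C:2](N)(O)[O:5]1`. I count the ring: C6, O1, C2, O5, four atoms, two of them oxygen. The methylene end stays outside the ring on C6. The amino and hydroxyl groups stay on C2.

Now the bonds. C2-O1 forms. O5-C6 forms. C2-O5 drops to a single bond. C6-O1 drops to a single bond. No atom leaves.

What would one expect from the structures alone? The forecaster reasoned that C6 should be the eager site for attack. It reasoned that the amino group would push electron density onto O5. The forecaster thought that the same push would leave C2 a reluctant site, and it thought O1 a weak attacker. From this it expected O5-C6 to change before C2-O1. The forecaster pictured charge separation building up on the way, and it reasoned that no separate intermediate would appear, so that the path would run in one stage. With one new bond expected to be advanced and the other only starting, the forecaster judged that the transition state would be central. The forecaster argued that the carbonyl group of the acid would be reluctant to give up its double bond, and it expected the eager ketene partner to offset part of that cost.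

Now I walk the path. Two conventions come in here. On bonds, by bond order is meant the Wiberg bond order in the IAO basis. On energies, unless something else is named, an energy here is an electronic energy at B3LYP-D3(BJ)/def2-SVP in the gas phase, and a barrier is counted from the complex of the two partners.

I look at the two new contacts near the reactant end. The calculation gives a point there: 24% into the stretch of the path in which the bonds change, the electronic energy at B3LYP-D3(BJ)/def2-SVP in the gas phase stands at 21.1 kcal/mol above the complex of the two partners; C2-O1 is 2.48 Å long (bond order 0.01), O5-C6 is 1.85 Å long (0.32).

Next I ask where the top lies. In the calculation, the transition state comes at 66% of the stretch of the path in which the bonds change. On its position: the blind forecast that the transition state would be central holds: judged by how far the bond changes have come, the transition state is central.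

How high is the top? The calculation gives a barrier of 37.8 kcal/mol in electronic energy above the complex of the two partners at B3LYP-D3(BJ)/def2-SVP in the gas phase. A single point on the same geometry gives a barrier of 37.5 kcal/mol in electronic energy above the complex of the two partners at ωB97M-V/def2-TZVP//B3LYP-D3(BJ)/def2-SVP in the gas phase. On the height: the blind forecast of 31.0 kcal/mol for the barrier in electronic energy above the complex of the two partners at B3LYP-D3(BJ)/def2-SVP in the gas phase came out 6.8 kcal/mol too low.

Then I go to the product end and look at the ring closure. The calculation gives this point: 97% into the stretch of the path in which the bonds change, the electronic energy at B3LYP-D3(BJ)/def2-SVP in the gas phase stands at 29.4 kcal/mol above the complex of the two partners; C2-O1 is 1.58 Å long (bond order 0.71), O5-C6 is 1.37 Å long (0.99).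

Do the two new bonds change one by one? On the sequence: the blind forecast that O5-C6 would change before C2-O1 along the path holds: along the path O5-C6 changes before C2-O1.

One question is left, the number of stages. On the shape of the path: the forecast that the path would run in one stage holds: the path has a single stage.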